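Your first look goes where the forecaster's first thought went, to the ring on each side of the arrow: `c1(ccc(cc1)-c1c(-c2ccc(F)cc2)[cH:5][c:6]([O:4][C:3](C)(C)[CH:7]=[CH2:9])c([nH]1)=O)F>>c1(ccc(F)cc1)C1[C@H:5]([CH2:9][CH:7]=[C:3](C)C)[C:6](C(NC=1c1ccc(F)cc1)=O)=[O:4]`.

As drawn, the step is the Claisen rearrangement of an allyl aryl ether.

Read the drawing with me. In the reactant, O4 joins C3 to the ring carbon C6, and C3 carries two methyl groups and the alkene C7-C9. The ring carbon C5 bears a hydrogen and is bonded to C6. Going to the product, C3-O4 breaks and C9-C5 forms. O4-C6 turns into a double bond, and C7-C3 becomes double. C9-C7 turns into a single bond, and C6-C5 becomes single.

The forecaster thought that the ring should lose its stabilisation in this step, and it reasoned that this loss should make the climb high. What could bring the barrier down? It reasoned that three features should help. It argued that the tertiary C3 should weaken the carbon-oxygen bond and that two methyl groups should stabilise the developing allyl fragment. It judged that this ring should have much less to lose than benzene. It mistakenly assumed that the lactam nitrogen should make C5 more nucleophilic, when in fact that nitrogen donates to the ring carbons on either side of C5, not to C5 itself. Two neighbouring carbonyls in the product should cost something, and the aryl group beside C5 should cost a little too.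

And the transition state? The forecaster pictured it as dissociative, more so with a tertiary carbon. It expected bond breaking to outpace bond making, and it reasoned that the surroundings of C5 should keep the two termini apart. So C3-O4 should be well stretched, and C9-C5 should stay the longer of the two.

Now you turn to the calculation.

The energies and structures were produced by a neural network potential named OrbMol v2.

Gas-phase electronic energy is meant, counted from the starting minimum.

What is the overall balance? The step comes with a -0.9 kcal/mol reaction energy between the two end minima. How high is the climb? The computation gives a barrier of 28.0 kcal/mol. The blind forecast of 28.0 kcal/mol for the barrier came out right to the printed digit. The barrier comes from a single starting conformer.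

Next, how far have the bonds changed? Note that the bond orders are Wiberg values, by GFN2-xTB. On the ring side, the saddle point has a C6-C5 bond order of 1.28 in the transition structure and an O4-C6 bond order of 1.49. On the chain side, you read a C7-C3 bond order of 1.38 and a C9-C7 bond order of 1.52. The forming and breaking bonds carry a C9-C5 bond order of 0.31 and a C3-O4 bond order of 0.26.

What about the lengths? Begin with the bond to oxygen. You find a C3-O4 separation of 1.46 Å at the path's reactant end, and the computed saddle point has C3-O4 at 2.12 Å in the transition structure. For this distance, the forecast of 2.30 Å for C3-O4 turned out 0.18 Å too long.

The new bond comes next. The product has C9-C5 of length 1.56 Å at the product end, and the saddle point has C9-C5 measuring 2.24 Å in the transition structure. The guess of 2.45 Å for C9-C5 turned out 0.21 Å too long. The potential was fitted to ωB97M-V with def2-TZVPD. To agree with DFT on like steps, the energy of the saddle point was lowered by three tenths of a kcal/mol.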